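`C([NH:9][c:8]1[n:3](-[c:4]2[c:5]([OH:1])ccc[cH:10]2)[c:7]2[cH:2]cccc2n1)(Nc1c(C(C)C)cccc1C(C)C)=O`

Start with what flanks the bond you asked about: a benzimidazole carrying a urea arm on one side and a phenol ring on the other. Here is the molecule, with N3-C4 as the moving part: `C([NH:9][c:8]1[n:3](-[c:4]2[c:5]([OH:1])ccc[cH:10]2)[c:7]2[cH:2]cccc2n1)(Nc1c(C(C)C)cccc1C(C)C)=O`. Next to the axis, C5 bears a hydroxy group, C10 bears a hydrogen, C8 bears a nitrogen substituent and C7 belongs to a fused ring. The urea arm runs from N9 to a carbonyl and on to a second nitrogen, which holds a phenyl ring with an isopropyl group at each ortho position. Keep H2 in view as well, on the benzimidazole ring carbon bonded to C7. The motion is the passage of two joined aromatic rings through one plane. Going through the plane brings C8 past C10 and C7 past C5. Only this passage was computed, not the one that brings C8 past C5. Every figure further down comes from a single origin. OrbMol v2 (a neural network potential) provided both energies and geometries.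

The forecaster reasoned that the ring planes would start far from coplanar, with N3 flanked by C8, carrying the urea nitrogen N9, and by C7, whose neighbouring hydrogen H2 reaches towards the phenol ring. The forecaster judged this flat passage the easier of the pair, with the small H10 meeting N9 and the hydroxyl oxygen pressed against H2, while the worse arrangement of hydroxyl against urea stayed out of play. Both edges still seemed to collide at once, the oxygen across the wide exterior angle of the ring and H10 against N9 and its substituent. The forecaster counted on the exocyclic bonds splaying, N3 bending out of plane and the urea turning away from H10, all of which looked likely to soften the peak. A further cost was foreseen in the gas phase, where an internal hydrogen bond between the hydroxyl and the urea could hold the start only while the phenol stood nearly perpendicular, and would be lost on flattening. That bond was also thought to pull the twist slightly below perpendicular, and the forecaster committed to figures on that basis.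

Now for the calculation. The potential was trained to match ωB97M-V with def2-TZVPD. Take the geometry first, beginning with the rings. At the transition state the twist of one ring against the other comes to 9°; it is about 65° before the turn and about 70° after the turn. On the twist at the start the forecaster gave 70°, which is about 5° too wide. At the saddle point the dihedral angle C8-N3-C4-C5 comes to 170°, and N3-C4 moves from 1.42 Å before the turn to 1.45 Å in the transition state and to 1.42 Å after the turn. The angle C8-N3-C4 goes from 127° through 125° at the saddle to 128°. Next come the contacts on each edge. Where C8 passes C10, N9···H10 closes to 2.06 Å at the transition state, and on the edge where C7 faces C5, the closest contact at the transition state is H2···O1 at 2.04 Å. Then the energy. Gas-phase electronic energy is meant, counted from the starting minimum. This passage carries a barrier of 21.9 kcal/mol. A single initial conformer stands behind the barrier. The end lies at 0.2 kcal/mol against the start, which counts as level. The guess of 21.0 kcal/mol for the barrier was 0.9 kcal/mol too low.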